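How far along its path does the saddle point of the step `CN=[C:7]=[N:2]C.COc1ccccc1[C:3](=[O:9])[OH:4]>>C/N=[C:7](/[NH:2]C)[O:9][C:3](c1ccccc1OC)=[O:4]` lie, and where does that place it among the steps of its class?

N2-H4 and C7-O9 have to be made, and O4-H4 has to be broken. The partner that gives up H4 is `COc1ccccc1[C:3](=[O:9])[OH:4]`, a benzoic acid: its carboxyl carbon C3 carries the carbonyl oxygen O9 and the hydroxyl oxygen O4, and H4 stands on O4. The partner that takes up H4 is `CN=[C:7]=[N:2]C`, a carbodiimide: its central carbon C7 is joined to N2 by one double bond and to a second, unlabelled nitrogen by another, and each of these two nitrogens bears a methyl group. The product is `C/N=[C:7](/[NH:2]C)[O:9][C:3](c1ccccc1OC)=[O:4]`. The step drawn here, read from left to right, is an addition of a carboxylic acid to a carbodiimide over a ring of six, giving the O-acylisourea.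

Read from the labels, H4 moves from O4 to N2, and O9 attaches to C7. The oxygen bound to C7 in the product is therefore the one that was the carbonyl oxygen of the acid, and the oxygen that held the hydrogen becomes the carbonyl oxygen of the new ester-like unit. As drawn, C3-O4 rises to a double bond, O9-C3 drops to a single bond, and N2-C7 drops to a single bond. The unlabelled nitrogen keeps its double bond to the central carbon.

Now the groups at the reacting atoms. C7 bears no carbon group and no hydrogen in either structure: in the carbodiimide it holds its two nitrogens alone, and in the product O9 joins them. N2 bears a methyl group on both sides of the arrow, and in the product it holds the former H4 as well. The unlabelled nitrogen likewise keeps its methyl group. C3 bears the benzene ring on both sides of the arrow, and the ring carbon next to the one holding C3 carries a methoxy group, ortho to the carboxyl group. The methoxy group takes no part in the bonds that change as drawn. O4 and O9 bear no group beyond the atoms already named.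

Energies are electronic, at B3LYP-D3(BJ)/def2-SVP in the gas phase, counted from the complex of the two partners; how far a bond has come means the share made of its change in Wiberg bond order between the path's two ends. 14.4 kcal/mol up to the saddle point, -8.4 kcal/mol from end to end of the path. At the saddle point N2-H4 measures 1.18 Å (bond order 0.53), C7-O9 measures 2.09 Å (bond order 0.23) and O4-H4 measures 1.32 Å (bond order 0.33). There the three forming and breaking bonds have come 46% of their way on the mean; in its class, 47 steps computed alike, the median is 48% and eight of ten lie between 43% and 51%: this step lies inside that span. Halved at the median of their reaction energies, -5.9 kcal/mol, these steps show a median of 47% at the saddle points of the more downhill half and of 50% in the other half: in this class the bonds have come less far at the saddle points of the more downhill steps; this step is of the more downhill half. Three classes, computed alike and ordered by their median reaction energies, each with that median and, behind it, the median of how far the bonds have come at its saddle points: 292 steps of the kind a 1,3-dipolar cycloaddition of a nitrile imine to an alkene: -56.1 kcal/mol, 23%; 205 steps of the kind a concerted [3,3] rearrangement of an O-allylic thiono compound to the S-allylic thiolo compound: -11.7 kcal/mol, 42%; this step's own class, 47 steps: -5.9 kcal/mol, 48%. Eight of ten or more of the steps of this step's class keep within 5 points of its median; allow for as much on a next step of the class; less far the more downhill that next step is.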